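The drawn reaction is `c1(/[CH:4]=[CH:5]/C(=O)c2ccc(cc2)OC[C@H]2OC2)cccs1.[CH:6]1=[CH:8]C[CH:3]=[CH:7]1.O=c1c(Nc2ccccc2)c(Nc2ccccc2)c1=O>>c1cc(ccc1C(=O)[C@@H:5]1[C@@H:3]2[CH:7]=[CH:6][C@@H:8](C2)[C@H:4]1c1sccc1)OC[C@H]1OC1.c1cccc(c1)Nc1c(c(=O)c1Nc1ccccc1)=O`. In the substrate, C5 bears the carbonyl group of an aryl ketone and C4 bears a thiophene ring. The ketone's ring carries an ether chain that ends in an epoxide. The cyclopentadiene has its double bonds at C8-C6 and C7-C3, and a ring methylene joins C8 to C3. In the product, C4-C8 and C5-C3 are new bonds and C6-C7 is drawn as a double bond, while C5-C4, C8-C6 and C7-C3 are drawn as single bonds. The diphenylsquaramide stands on both sides, drawn unchanged.

Read left to right, the step is a Diels-Alder reaction of an unsaturated carbonyl compound with a squaramide beside it.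

What would somebody expect from these structures? The forecaster saw the drawings, the bonds that change, the method and what was asked, but no number. The forecaster reasoned that the two amide hydrogens of the diphenylsquaramide would draw electron density from the carbonyl. That pull should make C4 more electrophilic, and the forecaster expected C8 to attack C4 first. The forecaster judged that the thiophene ring on C4 would limit this imbalance by donating electron density into the enone. The forecaster expected C4-C8 to be clearly ahead of C5-C3 in the transition state.

The same reading should bear on the height of the barrier. The forecaster reasoned that the enone would be a poor dienophile because its conjugation would be partly lost at the saddle point. The forecaster thought that the reactive cyclopentadiene and the activated carbonyl would bring the barrier down again.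

The energies and geometries rest on a neural network potential, OrbMol v2. The potential mimics ωB97M-V with def2-TZVPD. A small network trained on like steps at the potential's target DFT level corrected geometries and energies alike.

Gas-phase electronic energy is meant, counted from the minimum at the start of the path; at the start of the path the molecules lie together as one complex.

How high is the step? The computation returns a barrier that comes to 18.7 kcal/mol. The blind forecast of 18.0 kcal/mol for the barrier proved 0.7 kcal/mol too low. The step as a whole has a reaction energy of -16.7 kcal/mol between the two end minima, where the products stay together as one complex. Just one starting conformer and arrangement of the partners was followed.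

Next come the bonds of the reactants. The bond orders are Wiberg's, by GFN2-xTB. How far have they changed at the transition state? The alkene of the substrate shows a bond order of 1.36 for C5-C4 in the transition structure. Within the ring of the cyclopentadiene there are a bond order of 1.40 for C8-C6, a bond order of 1.40 for C6-C7 and a bond order of 1.50 for C7-C3.

And the new bonds? Their orders come out as a bond order of 0.41 for C4-C8 and a bond order of 0.22 for C5-C3.

Now the distances between the carbons that join. The product has C4-C8 measuring 1.57 Å at the path's product end and a C5-C3 distance of 1.58 Å at the end of the path. Next comes a C4-C8 distance of 2.03 Å at the transition state. The guess of 2.10 Å for C4-C8 turned out 0.07 Å too long. Beside it stands a C5-C3 distance of 2.41 Å in the transition structure. The guess of 2.60 Å for C5-C3 came out 0.19 Å too long. The drawing leaves out a hydrogen bond from a hydrogen on nitrogen of the diphenylsquaramide to a carbonyl oxygen (two bonds from C5), present at all three points. The drawing leaves out a hydrogen bond from another hydrogen on nitrogen of the diphenylsquaramide to a carbonyl oxygen (two bonds from C5), present at all three points. The carbonyl group on the alkene lies under the diene (endo), and the other approach is not told here.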